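Here is the step on the board: `[O:2]=[CH:6]c1ccc2OC([C@@H](O)[C@H](c2c1)N1C(CCC1)=O)(C)C.C1N2C(CC1)=NN(c1c(C)cc(cc1C)C)[C:8]2.CO>>O=C1CCCN1[C@H]1c2cc([C@H:6]([c:8]3[n+](nc4CCCn43)-c3c(cc(C)cc3C)C)[O-:2])ccc2OC(C)([C@H]1O)C.CO`. What sits on the reacting atoms? On the left, C6 is an aldehyde carbon: it carries O2, a hydrogen and a benzene ring, and that ring has the ring oxygen of the substrate para to C6. The hydroxyl group and the lactam nitrogen stand on the ring fused to that benzene ring. C8 in the mesityltriazolylidene has two neighbours only, both of them nitrogens, and one of these bears the mesityl group.

As drawn, the step is an addition of an N-heterocyclic carbene to an aldehyde, with methanol beside the oxygen.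

Which bonds have to change? C6-C8 forms, and C6-O2 becomes single. You can read this off the product: C6 carries O2, a hydrogen, the benzene ring and C8. O2 has a formal minus charge there, and the nitrogen bearing the mesityl group has a formal plus charge. And the methanol? It is drawn unchanged on both sides.

How close do C6 and C8 stand at the transition state? The computed structure shows C6-C8 at 2.07 Å in the transition structure, against C6-C8 at 1.55 Å at the path's product end. Now the bonds themselves: the bond orders are Wiberg's, taken from GFN2-xTB. How far have C6-C8 and C6-O2 changed? You read a C6-C8 bond order of 0.38 in the transition structure beside a C6-O2 bond order of 1.55.

How high does the barrier lie? For the energies, barriers are counted from the reactant-side minimum, as gas-phase electronic energy; at the start of the path the molecules form a single complex. The structures and energies were computed with OrbMol v2 (a neural network potential). The potential stands in for ωB97M-V/def2-TZVPD. A small network taught on like steps at the potential's target DFT level adjusted the electronic energies and left the geometries unchanged. For the height of this step, the calculation finds a barrier of 4.1 kcal/mol. And where does the step finish? On the product side you find a reaction energy that comes to -4.7 kcal/mol from one end of the path to the other, the products staying together as one complex. The start is one located arrangement of the partners, in one conformer, which need not be the lowest. A hydrogen bond that is not drawn joins a hydroxyl hydrogen of the methanol to O2 at all three points.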